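Which bonds form and which break? `[H]/N=[C:1](/C)[C:6](=C)[C:3](N)=[O:10]>>[H]/N=[C:1](/C)[O:10][C:3](N)=[C:6]=C` is the first reaction. Here C1-O10 forms and C6-C1 breaks. One bond is made and one is given up, and both end at C1: this carbon exchanges the carbon partner C6 for the oxygen partner O10.

The reactant `[H]/N=[C:1](/C)[C:6](=C)[C:3](N)=[O:10]` carries three groups on C6. One is a terminal methylene group, joined to C6 by a double bond. Another is C1, the carbon of an imine whose nitrogen bears a hydrogen; C1 also holds a methyl group. The third is C3, the carbon of a primary amide, with O10 double-bonded to it and an amino group beside it.

Two further bonds change their drawn order. C3-O10 drops to a single bond, and C3-C6 rises to a double bond. The reacting atoms are C1, C6, C3 and O10, and at the transition state they form a ring of four atoms.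

In the product `[H]/N=[C:1](/C)[O:10][C:3](N)=[C:6]=C` the oxygen O10 bridges C1 and C3. C1 keeps its imine nitrogen and its methyl group. C6 now has a double bond to C3 on one side and its old double bond to the methylene group on the other, two cumulated double bonds, an allene. The C3 end of that allene bears the amino group and O10. The carbonyl group of the amide is gone. Every hydrogen stays on the atom that held it at the start.

`N#C[C@H:8](CCO)[NH2:9]>>N#C[C-:8](CCO)[NH3+:9]` is the second reaction. Here N9-H8 forms and C8-H8 breaks. Again one bond is made and one is given up, and both end at H8.

The reactant `N#C[C@H:8](CCO)[NH2:9]` is an amino nitrile. C8 has four different partners: a cyano group, the amino nitrogen N9, the hydrogen H8, and a chain of two methylene groups that ends in a hydroxyl group. C8 is drawn as a stereocentre. C8 and N9 are bonded to each other, and H8 goes from the one to its direct neighbour.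

In the product `N#C[C-:8](CCO)[NH3+:9]` the nitrogen N9 bears three hydrogens and a formal positive charge. C8 is left with three partners and a formal negative charge, and its stereo mark is gone. The cyano group, the chain and the hydroxyl group are drawn alike on both sides of the arrow.

Now the two drawings side by side. Each is a rearrangement inside one molecule, each makes one bond and gives up one, and each molecule holds an amino group. What migrates differs: a carbon with its imine nitrogen and methyl group in the first reaction, a single hydrogen in the second. The first reaction has no formal charge on either side and redraws two double bonds. The second reaction ends with two formal charges and leaves its triple bond as drawn. The bonds to hydrogen can be counted off the reactants. In the first there are one on the imine nitrogen, three in the methyl group, two in the methylene group and two in the amino group, eight in all. In the second there are one on the central carbon, two in the amino group, four in the chain and one in the hydroxyl group, again eight.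

Read off the two drawings, one or more of the bonds that form or break in the second reaction end at a hydrogen atom, in the first reaction none does; both start from one molecule and end as one.

All barriers here stand at ωB97M-V/def2-TZVP on geometries from B3LYP-D3(BJ)/def2-SVP in the gas phase; each barrier is counted from the minimum at the reactant end of the path. Temperature 298.15 K; zero-point and thermal terms from a frequency calculation at B3LYP-D3(BJ)/def2-SVP.

The first reaction's barrier in kcal/mol: electronic energy 75.1; with zero-point energy 72.4; enthalpy 72.4; free energy (harmonic, 1 atm) 72.9; free energy (low modes after Grimme, 1 M) 72.4. The barrier of the second reaction, kind by kind, in kcal/mol: 76.1 (electronic energy), 71.8 (with zero-point energy), 72.1 (enthalpy), 71.0 (free energy, harmonic, 1 atm), 71.2 (free energy, low modes after Grimme, 1 M).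

A move of the standard state from 1 atm to 1 M changes neither free-energy barrier: one species goes in and one saddle point comes out in each reaction. Apart from the standard state, the last step moves the first reaction's barrier by -0.5 and the second's by +0.2 kcal/mol: the low modes' treatment after Grimme.

For the shift of a carbon group from C6 to O10 through a ring of four atoms, the first reaction's zero-point step, -2.7 kcal/mol, lies between the first and the last tenth of the 2,894 reactions from one molecule with no hydrogen among the atoms whose bonds form or break, whose changing bonds close a ring of four: median -1.9, first and last tenth -3.3 and -0.8 kcal/mol. Where H8 passes from C8 to N9, the second reaction's zero-point step, -4.3 kcal/mol, lies between the first and the last tenth of the 624 reactions from one molecule, where a hydrogen goes from carbon to nitrogen: median -3.9, first and last tenth -4.9 and -3.1 kcal/mol.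

With the carbon shift set beside the hydrogen shift, adding zero-point energy moves the second reaction's barrier by -4.3 and the first reaction's by -2.7 kcal/mol: the second reaction's step is the lower by 1.6 kcal/mol. C8-H8 is one of the eight bonds to hydrogen in the amino nitrile, and it breaks; above 2,500 cm-1 the first reaction has eight modes in the reactant and eight at the saddle point, the second eight and seven; in both the first count equals the number of bonds to hydrogen atoms. Of the bonds to hydrogen and of everything else in the two molecules the calculation finds that the modes above 2,500 cm-1 move the first reaction's barrier by -0.1 and the second's by -4.8 kcal/mol: the second reaction's part is the lower by 4.7 kcal/mol; all other modes together move the first's by -2.6 and the second's by +0.5 kcal/mol. On the point of a hydrogen among the reacting atoms, the zero-point step is the lower where a hydrogen is among the atoms whose bonds form or break, as in 79 of 100 pairs of this kind. The modes above 2,500 cm-1 are the stretches of the bonds to hydrogen; in the second reaction the hydrogen whose bond breaks has no such stretch at the saddle point, and that stretch's zero-point energy comes off the barrier.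

For the carbon shift and the hydrogen shift computed here, the two barriers, within 1.0 kcal/mol of each other in electronic energy, lie 1.2 kcal/mol apart in free energy (low modes after Grimme, 1 M), the first reaction's the higher.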